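The drawn structures define the case: `C1(=O)c2c(cccc2)C(N1c1c[c:2]([C@H:8]2OC=CC2)ccc1)=O.[O:4][N:1]1C(=O)c2c(C1=O)cccc2>>c12C(=O)N(C(=O)c1cccc2)c1ccc[c:2]([C:8]2CC=CO2)c1.[N:1]1(C(=O)c2ccccc2C1=O)[OH:4]`. The substrate carries a five-membered ring that holds one oxygen atom and one carbon-carbon double bond. Its benzene ring also bears a phthalimide group, attached through the imide nitrogen. C8 is bonded to the aryl carbon C2 and to the ring oxygen, and it bears H8. The phthalimide oxyl partner is drawn as a radical, with O4 on N1. On the product side, the former H8 is bonded to O4, and C8 is drawn as a radical centre without hydrogen. The C8-H8 bond breaks and the H8-O4 bond forms. This is a hydrogen atom transfer to the phthalimide N-oxyl radical.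

The forecaster was given the structures, the changing bonds, the method and the questions, and no number. The forecaster judged C8 an unusually good donor site. It reasoned that the new radical would spread into the aryl ring and would gain further help from the lone pair of the ring oxygen. The forecaster thought that the enol ether double bond would dilute this donation somewhat. It expected the meta phthalimido group to reduce the polar match with the electrophilic oxyl only mildly. The forecaster assumed a typical electronic barrier for oxyl abstractions of this type. It reasoned that the loss of stretching zero-point energy should lower that figure. It expected only a small translational entropy penalty between partners that were associated beforehand. It also expected lost stacking contact and stiffer low modes to add a little back. The forecaster concluded with a single free energy figure for the barrier. It expected C8-H8 to be clearly stretched at the transition state. It expected H8-O4 to be the shorter of the two distances there, since it thought oxygen the smaller atom.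

For what follows, the zero is the two partners' complex, in gas-phase free energy (298 K and 1 atm, low modes treated after Grimme). The origin of energies and coordinates is OrbMol v2, a neural network potential. The potential was fitted to ωB97M-V/def2-TZVPD. Every electronic energy includes a correction from a small network taught on like steps at the potential's target DFT level.

For this step the calculation arrives at an activation barrier of 17.7 kcal/mol. The blind guess of 12.0 kcal/mol for the barrier lay 5.7 kcal/mol too low. The step comes with an energy change of -2.0 kcal/mol, from one end of the path to the other, the products lying together as one complex. The start is one located arrangement of the partners, in one conformer, which need not be the lowest.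

The geometry comes next, with the pictures of each bond set side by side. The link between the aryl ring and the reacting carbon shows C2-C8 measuring 1.50 Å at the start of the path, C2-C8 at 1.48 Å at the transition state and C2-C8 at 1.40 Å in the path's last minimum. On the oxyl partner the optimised structures have N1-O4 measuring 1.25 Å at the path's start, N1-O4 at 1.32 Å at the saddle point and N1-O4 at 1.36 Å in the path's last minimum. The bond that breaks appears as C8-H8 at 1.10 Å at the path's start and C8-H8 at 1.26 Å at the saddle. The guess of 1.28 Å for C8-H8 ended up 0.02 Å too long. The bond that forms appears as H8-O4 at 0.97 Å in the path's last minimum and H8-O4 at 1.29 Å at the saddle. The guess of 1.23 Å for H8-O4 came out 0.06 Å too short. Thermal terms come from the potential without the correction.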